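`O=C1CC[N+:4](=[CH2:8])[N-:1]1.N#CC[N:7]=[CH2:3]`

The question is what exchanging the cyanomethyl group on N7 for a trifluoromethyl group does to the barrier and to the transition state of this ring-forming step.

Both reactions start from one molecule, `[CH2:8]=[N+:4]1CCC(=O)[N-:1]1`, a ring of five atoms with two neighbouring nitrogens and a carbonyl group. In both, N4 carries the positive charge and the methylene end C8, N1 carries the negative charge, and the partner offers a double bond between N7 and a methylene end C3. The cyanomethyl member is drawn in full as `O=C1CC[N+:4](=[CH2:8])[N-:1]1.N#CC[N:7]=[CH2:3]>>N#CC[N:7]1[CH2:8][N:4]2CCC(=O)[N:1]2[CH2:3]1`. In both members C8-N7 forms, N1-C3 forms, C8-N4 drops to a single bond and N7-C3 drops to a single bond.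

The one difference is the group on N7: the trifluoromethyl member has the partner `[CH2:3]=[N:7]C(F)(F)F`. The group stands on a reacting atom, as N7 is one end of the new bond C8-N7. How high is each barrier? Which forming bond responds to the exchange, and how evenly do the two bonds change?

The barrier comes before anything else. Energies are given in electronic energy at ωB97M-V/def2-TZVP//B3LYP-D3(BJ)/def2-SVP in the gas phase, unless something else is named, and a barrier is counted from the separated molecules. Each member's transition state is the exo one; the endo paths are not compared here. In the calculation, from the trifluoromethyl member to the cyanomethyl member the barrier in electronic energy above the separated molecules at ωB97M-V/def2-TZVP//B3LYP-D3(BJ)/def2-SVP in the gas phase goes up by 4.7 kcal/mol, from 2.0 kcal/mol to 6.7 kcal/mol.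

Now the transition states, taken bond by bond. Bond orders are Wiberg bond orders in the IAO basis, at B3LYP-D3(BJ)/def2-SVP. The group stands on N7, and the bond to ask about next is C8-N7. How far has it come in each member? The share of its change in bond order that C8-N7 has made at the transition state of the cyanomethyl member, 43%, is larger than that at the transition state of the trifluoromethyl member, 28%. The other new bond, N1-C3, forms at C3, the neighbour of N7. How far has this one come? The share of its change in bond order that N1-C3 has made at the transition state of the cyanomethyl member, 44%, is smaller than that at the transition state of the trifluoromethyl member, 52%.

Which of the two stands further on within each member? N1-C3 is further along than C8-N7 at the transition state of the trifluoromethyl member, and N1-C3 and C8-N7 are about equally far along at the transition state of the cyanomethyl member. How evenly do they change? The synchronicity at the transition state of the cyanomethyl member, 0.98, is larger than that at the transition state of the trifluoromethyl member, 0.70. And the mean of the two forming bonds? The mean share of their change in bond order that the two forming bonds have made at the transition state of the trifluoromethyl member, 40%, and that at the transition state of the cyanomethyl member, 44%, are about the same. Where on the path do the two saddle points stand? The transition state of the trifluoromethyl member is early, and the transition state of the cyanomethyl member is central.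

The cyanomethyl member ends at `N#CCN1CN2CCC(=O)N2C1` and the trifluoromethyl member at `O=C1CCN2CN(C(F)(F)F)CN12`. For the step as a whole, the reaction energy in electronic energy between the separate, relaxed molecules of the two sides at ωB97M-V/def2-TZVP//B3LYP-D3(BJ)/def2-SVP in the gas phase for the cyanomethyl member, -37.0 kcal/mol, is higher than that for the trifluoromethyl member, -39.4 kcal/mol. The geometry calculation has its own pair of barriers, and the barrier in electronic energy above the separated molecules at B3LYP-D3(BJ)/def2-SVP in the gas phase for the trifluoromethyl member, -0.4 kcal/mol, is lower than that for the cyanomethyl member, 3.9 kcal/mol.

Does the share of C8-N7 go along with the barrier in this pair?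

In this pair the lower barrier in electronic energy above the separated molecules at ωB97M-V/def2-TZVP//B3LYP-D3(BJ)/def2-SVP in the gas phase goes with the smaller share of its change in bond order that C8-N7 has made at the transition state.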